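Which bonds change in the reaction `[CH:9]#[N+:4][O-:8].O=C/[CH:5]=[CH:3]/c1ccco1>>O=C[C@H:5]1[CH:9]=[N:4][O:8][C@@H:3]1c1ccco1`, and how high is its barrier?

The ring in which the bonds change has five atoms at the saddle point, running C9, N4, O8, C3, C5. Three of them come from the nitrile oxide `[CH:9]#[N+:4][O-:8]` and two from the double bond of the unsaturated aldehyde `O=C/[CH:5]=[CH:3]/c1ccco1`. The nitrile oxide is a chain of three atoms: C9 carries one hydrogen and a triple bond to N4, N4 bears a formal positive charge, and O8, singly bonded to N4, bears a formal negative charge. The ends of this chain, C9 and O8, are the atoms that take up new bonds. In the aldehyde, C5 and C3 are joined by a double bond drawn E; C5 carries the formyl group, and C3 carries the furan ring through the ring carbon next to the ring oxygen.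

The ends of the chain can meet the ends of the double bond in two ways, and the product `O=C[C@H:5]1[CH:9]=[N:4][O:8][C@@H:3]1c1ccco1` as drawn shows which one this step takes: C9 bonds to C5 and O8 bonds to C3. The oxygen end therefore sits on the carbon with the furan ring, and the carbon end on the carbon with the formyl group. Two bonds form in this one step, C9-C5 and O8-C3. C9-N4 drops from a triple to a double bond, and C5-C3 drops to a single bond. N4-O8 is drawn single on both sides of the arrow, and the product bears no formal charges. The new ring runs C5, C9, N4, O8, C3, with the formyl group on C5 and the furan ring on C3. At the transition state the formyl group's C=O is s-trans to the reacting C5-C3 double bond.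

Energies are electronic, at B3LYP-D3(BJ)/def2-SVP; the barrier is counted from the complex of the two partners; each number in a solvent rests on single points at the gas-phase geometries and is set against the gas phase; 0.5 kcal/mol or less counts as about the same. For this saddle point the calculation finds a barrier of 18.3 kcal/mol in the gas phase. The conductor-like model raises the barrier by 0.1 kcal/mol in acetonitrile and leaves it unchanged to the tenth of a kcal/mol in toluene: both count as about the same as in the gas phase. C5 and C3 each carry one hydrogen as drawn, in the aldehyde and in the product alike. SMD lowers the barrier by 0.8 kcal/mol in acetonitrile and lowers it by 0.2 kcal/mol in toluene: the second counts as about the same as in the gas phase. Between the conductor-like model and SMD the barrier differs most for acetonitrile: by 0.9 kcal/mol, SMD's being the lower. Charges are IAO charges. The labelled atoms are C9, N4 and O8 of the nitrile oxide and C5 and C3 of the aldehyde's double bond; at them C9-C5 and O8-C3 form, C9-N4 drops to a double bond and C5-C3 drops to a single bond. The labelled atoms bear 0.25 e less charge, whatever its sign, at the transition state than at the reactant end of the path. In every 100 steps computed alike whose labelled atoms bear over 0.10 e less charge, signs aside, at the transition state, acetonitrile in the conductor-like model lowers the barrier in 30, raises it in 35 and leaves it about the same in 35: this step belongs to the 35 with about the same barrier; in SMD acetonitrile lowers this step's barrier.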